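What the forecaster could see was the pair of drawings and the list of bonds that change; what it could not see was any number from the calculation. A synthetic chemist starts from the same place, so here is the drawing: `COC[C:6]1([C:1](=O)[N:7]=[N+:4]=[N-:2])CC1>>COC[C:6]1([N:7]=[C:1]=O)CC1.[N:4]#[N:2]`.

As drawn, from left to right, this step is a Curtius rearrangement.

The left side holds a three-membered carbon ring. C6 is one of its ring atoms, and it carries a methoxymethyl group and the carbonyl carbon C1. C1 in turn carries the azide chain of N7, N4 and N2. On the right, C6 is bonded to N7 of an isocyanate, and N4 and N2 have left as dinitrogen. Two bonds break, C6-C1 and N7-N4, and one forms, C6-N7. C1-N7 rises to a double bond. The methoxymethyl group and the other two ring carbons appear unchanged on both sides of the arrow. Anyone planning around this step wants to know three things: how high the climb is, how long the changing bonds are at the top, and where on the path that top sits.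

The forecaster pictured C6 bridging C1 and N7 with N7-N4 stretching and the nitrogen leaving. It reasoned that a cyclopropane carbon should hold its outside bond strongly and resist stretching. It also thought that the tertiary character of C6 should support the shift moderately. The ether oxygen was thought to help only weakly through induction, but that premise is mistaken: its inductive effect withdraws electrons from C6 and should, if anything, hinder the shift. The forecaster judged the breaking of N7-N4 to be the most demanding change. It concluded that the barrier should lie a little below that of a plain alkyl acyl azide.

For the top of the climb, the forecaster expected C6-C1 to be stretched and still unbroken. C6-N7 should still be long since N7 would only be beginning to bond to the migrating carbon. The forecaster reasoned that nitrogen loss and carbon-carbon cleavage would both be partly done while the new bond was only forming. It concluded that the saddle point should be central.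

Now to the calculation. For the energies, the level is ωB97M-V/def2-TZVP//B3LYP-D3(BJ)/def2-SVP in the gas phase and the energies are given in electronic energy, unless something else is named; a barrier is counted from the minimum at the reactant end of the path. The overall energy balance of the step is a reaction energy of -51.0 kcal/mol in electronic energy between the minima at the two ends of the path at ωB97M-V/def2-TZVP//B3LYP-D3(BJ)/def2-SVP in the gas phase. The climb comes out as a 31.2 kcal/mol barrier in electronic energy above the minimum at the reactant end of the path at ωB97M-V/def2-TZVP//B3LYP-D3(BJ)/def2-SVP in the gas phase. The blind forecast of 26.0 kcal/mol for the barrier in electronic energy above the minimum at the reactant end of the path at ωB97M-V/def2-TZVP//B3LYP-D3(BJ)/def2-SVP in the gas phase lies 5.2 kcal/mol under the calculated value.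

Next comes the geometry at the top. For the new bond, the optimised structure has a C6-N7 distance of 2.17 Å at the transition state, set beside a C6-N7 distance of 1.42 Å at the product end of the path. The blind forecast of 2.05 Å for C6-N7 at the transition state is 0.12 Å shorter than the calculated value and counts as a hit.

The bond that C6 leaves runs from a C6-C1 distance of 1.49 Å at the reactant end of the path to a C6-C1 distance of 1.57 Å at the transition state. The forecast of 1.85 Å for C6-C1 is 0.28 Å longer than the calculated value.

The bond to the departing nitrogen goes from an N7-N4 distance of 1.24 Å at the reactant end of the path to an N7-N4 distance of 1.81 Å at the transition state.

Distances alone give a chemist only part of the story, and bond orders and charges fill in the rest. Here, by bond order is meant the Wiberg bond order in the IAO basis, by charge the IAO charge, at B3LYP-D3(BJ)/def2-SVP. The three bonds marked to form or break show C6-N7 with a bond order of 0.17 at the transition state, C6-C1 with a bond order of 0.78 and N7-N4 with a bond order of 0.46. The other two changing bonds show C1-N7 with a bond order of 1.43 and N4-N2 with a bond order of 2.88. The nitrogen that leaves goes from a charge of 0.36 e on N4 at the reactant end of the path to a charge of 0.14 e on N4 at the transition state. Its neighbour goes from a charge of -0.33 e on N7 at the reactant end of the path to a charge of -0.25 e on N7 at the transition state.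

Bond orders can also be read as progress along the way. C6-N7 has covered 16% of the way to its product bond order, and C6-C1 has covered 22% of the way to its product bond order. N7-N4 has covered 68% of the way to its product bond order. Along the path C6-N7 lags behind N7-N4, and along the path C6-C1 lags behind N7-N4. Along the path C6-C1 and C6-N7 change together. On average the three forming and breaking bonds stand at 36% of their change in bond order at the transition state. As for where the saddle point sits on the path, the blind forecast that the transition state would be central does not hold: the saddle point is early.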